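What can be read off the drawing before any number is asked for? The reactant `C[C:9](C)([O:8]N)[NH:6][CH:7]=O` has one saturated carbon, C9, that bears two methyl groups, the oxygen O8 and the nitrogen N6. O8 carries an amino group on its other side. N6 carries one hydrogen and the formyl carbon C7, which has its own doubly bonded oxygen. The products are `C[C:9](C)=[NH:6]` and `N[O:8][CH:7]=O`. Comparing the two sides gives the list of changes. C7-O8 forms. N6-C7 breaks. C9-O8 breaks. C9-N6 rises to a double bond. The atoms C9, N6, C7 and O8 make up a ring of four atoms at the transition state, so the formyl group passes from nitrogen to oxygen inside one molecule while that molecule falls into two.

What would somebody say who had the drawings alone? The forecaster reasoned that the lone pair on N6 could flow toward C9 as the bond from C9 to oxygen stretches. It reasoned that the two methyl groups should steady positive charge building at C9, and that O8 with its amino group should leave fairly readily. The forecaster thought that this shift of the lone pair would loosen the bond from nitrogen to the formyl carbon. From this it expected the bond at C9 to give way ahead of the bond at the formyl carbon, and it expected the path to run in two stages through one barrier. The forecaster argued that turning an amide into a formate-type ester should cost energy, so the transition state should be late. It judged that a four-membered arrangement and the lost amide conjugation should push the barrier up, and it named a figure on that ground.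

Before any of this can be tested, two conventions have to be known. On the energies, barriers are counted from the minimum at the reactant end of the path; unless something else is named they are given in electronic energy, in the gas phase, at B3LYP-D3(BJ)/def2-SVP. On the bonds, bond orders are Wiberg bond orders in the IAO basis and charges are IAO charges.

Where do the three bonds stand at the start of the stretch that matters? The thing to look at is the gap between O8 and the formyl carbon: 1% into the stretch of the path in which the bonds change, the electronic energy at B3LYP-D3(BJ)/def2-SVP in the gas phase stands at 13.8 kcal/mol above the minimum at the reactant end of the path; C7-O8 is 2.55 Å long (bond order 0.01), N6-C7 is 1.38 Å long (1.17), C9-O8 is 1.50 Å long (0.88).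

How high is the top? The calculation gives a barrier of 52.0 kcal/mol in electronic energy above the minimum at the reactant end of the path at B3LYP-D3(BJ)/def2-SVP in the gas phase. On the same geometries it gives a barrier of 56.1 kcal/mol in electronic energy above the minimum at the reactant end of the path at ωB97M-V/def2-TZVP//B3LYP-D3(BJ)/def2-SVP in the gas phase. On the height: the blind forecast of 40.0 kcal/mol for the barrier in electronic energy above the minimum at the reactant end of the path at B3LYP-D3(BJ)/def2-SVP in the gas phase came out 12.0 kcal/mol too low.

Where on the stretch is that top to be found? The calculation answers that the transition state lies at 45% of the stretch of the path in which the bonds change. On the position: the blind forecast that the transition state would be late does not hold: judged by how far the bond changes have come, the transition state is central.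

Which of the two breaking bonds goes when? For the bond at the saturated carbon, C9-O8 is half changed at 29% of the stretch of the path in which the bonds change. For the bond at the formyl carbon, N6-C7 is half changed at 55% of that stretch. On the sequence: the blind forecast that C9-O8 would change before N6-C7 along the path holds: along the path C9-O8 changes before N6-C7.

Does that spacing split the path into parts? On the shape: the forecast that the path would run in two stages does not hold: the path has a single stage.

What remains to be checked is the far end, where the two fragments are to be looked at as separate molecules with the formyl carbon on oxygen: 100% into the stretch of the path in which the bonds change, the electronic energy at B3LYP-D3(BJ)/def2-SVP in the gas phase stands at 23.0 kcal/mol above the minimum at the reactant end of the path; C7-O8 is 1.37 Å long (bond order 1.01), N6-C7 is 2.60 Å long (0.04), C9-O8 is 3.01 Å long (0.00).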